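I start with what the forecaster could see. It had the structures, the bonds that change, the level, the medium and the question. It had no number of the calculation: no length, no energy, no charge. So I read the drawings the way it had to. Partner A is `O=[C:3]=[CH:7]F`, which bears C3 and C7, and partner B is `[O:8]=[CH:4]C(F)(F)F`, which bears C4 and O8. Partner A carries a fluorine on C7, and its C3 holds a doubly bonded oxygen. Partner B carries a trifluoromethyl group on C4, and C4 is doubly bonded to O8. In the product, C3 is joined to C7 and O8, and C4 is joined to C7 and O8. C7-C4 is a new bond. C3-O8 is a new bond. C7-C3 drops to a single bond. C4-O8 drops to a single bond. The product as drawn holds a four-membered ring. The drawing alone says nothing on how the two new bonds share the work.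

Now I follow the forecaster. The forecaster reasoned that O8 would attack C3 first. It expected C3-O8 to be the more advanced bond at the transition state. C7-C4 should still be long there and should only be beginning to form. The forecaster thought that the fluorine on C7 would make C3 more electrophilic. It reasoned that the trifluoromethyl group would weaken O8 as a donor, so the oxygen attack should not be especially easy. The forecaster argued that two neutral partners without a catalyst would have to bring charge separation into the transition state. It expected the fluorine substituents to raise the barrier further. From this it guessed a figure for the barrier above the complex. It guessed a length for each forming bond, with C3-O8 the shorter of the two. The forecaster assumed a reaction that would be moderately endothermic or nearly thermoneutral. The forecaster concluded that the transition state would be central.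

Now the calculation, one item at a time. The path has a single stage. I take the carbon-carbon bond now. The optimised structure has C7-C4 at 2.25 Å at the transition state. The forecast of 2.35 Å for C7-C4 is 0.10 Å longer than the calculated value and counts as a hit. The carbon-oxygen bond is next. Here the structure has C3-O8 at 2.02 Å. The forecast of 1.95 Å for C3-O8 is 0.07 Å shorter than the calculated value and counts as a hit. I want the far end of the path as well, for scale. The finished ring has C7-C4 at 1.54 Å at the product end of the path and C3-O8 at 1.38 Å.

How far have the bonds come? Charges are IAO charges and bond orders are Wiberg bond orders in the IAO basis, at B3LYP-D3(BJ)/def2-SVP. The new bonds appear with C7-C4 with a bond order of 0.28 at the transition state and C3-O8 with a bond order of 0.26. The two old double bonds stand with C7-C3 with a bond order of 1.35 and C4-O8 with a bond order of 1.54. C7-C4 stands at 29% of its change in bond order, and C3-O8 stands at 25% of its change in bond order. On average the two forming bonds stand at 27% of their change in bond order. The pair of new bonds comes with a synchronicity of 0.92 at the transition state. Now the place of the saddle point on the path. The blind forecast that the transition state would be central does not hold: the saddle point is early.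

Charge is my next question. Partner A has given up 0.13 e of charge at the transition state, and partner B has taken up 0.13 e of charge at the transition state. On partner A I set C3 with a charge of 0.39 e at the reactant end of the path beside C3 with a charge of 0.44 e at the transition state. On partner B I pair O8 with a charge of -0.32 e at the reactant end of the path with O8 with a charge of -0.40 e at the transition state.

Orbitals now. One pairing has the HOMO of partner A at -6.6 eV at B3LYP-D3(BJ)/def2-SVP and the LUMO of partner B at -2.2 eV at B3LYP-D3(BJ)/def2-SVP. The opposite pairing has the HOMO of partner B at -8.3 eV at B3LYP-D3(BJ)/def2-SVP and the LUMO of partner A at -2.3 eV at B3LYP-D3(BJ)/def2-SVP. The gap from the HOMO of partner A to the LUMO of partner B at B3LYP-D3(BJ)/def2-SVP, 4.4 eV, is smaller than the gap from the HOMO of partner B to the LUMO of partner A at B3LYP-D3(BJ)/def2-SVP, 6.0 eV.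

That leaves the energies. The level is PBE0-D3(BJ)/def2-SVP//B3LYP-D3(BJ)/def2-SVP in the gas phase and the energies are given in enthalpy, unless something else is named; a barrier is counted from the complex of the two partners. I begin with the cost of bending the partners. The electronic distortion energy of partner A at B3LYP-D3(BJ)/def2-SVP in the gas phase, 12.6 kcal/mol, is larger than that of partner B, 4.8 kcal/mol. Against this cost stands an electronic interaction energy of -10.2 kcal/mol between the two distorted partners at the transition state at B3LYP-D3(BJ)/def2-SVP in the gas phase. For the whole step there is a reaction energy of -50.4 kcal/mol in enthalpy between the minima at the two ends of the path at PBE0-D3(BJ)/def2-SVP//B3LYP-D3(BJ)/def2-SVP in the gas phase. The blind forecast of a moderately endothermic or nearly thermoneutral reaction does not hold at this level: the step is strongly exothermic. Then the climb. I look at a barrier in electronic energy above the separated molecules at B3LYP-D3(BJ)/def2-SVP in the gas phase that comes to 7.3 kcal/mol. Last comes a barrier in enthalpy above the complex of the two partners at PBE0-D3(BJ)/def2-SVP//B3LYP-D3(BJ)/def2-SVP in the gas phase that comes to 10.3 kcal/mol. The blind forecast of 30.0 kcal/mol for the barrier in enthalpy above the complex of the two partners at PBE0-D3(BJ)/def2-SVP//B3LYP-D3(BJ)/def2-SVP in the gas phase lies 19.7 kcal/mol over the calculated value.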